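Start at the reactant end of the path, before any bond has started to change. The step as drawn is `COC[C:7](=[O:6])[N-:9][N+:5]#[C:2]c1ccccc1>>COC[c:7]1[o:6][c:2](-c2ccccc2)[n:5][n:9]1`. The step drawn here, read from left to right, is a ring closure of an N-acyl nitrile imine to a 1,3,4-oxadiazole.

The reactant is one open chain, and the phenyl group holds the only ring it has. Walk along the chain from the left. A methoxy group sits on a methylene carbon, and that methylene carbon is joined to the carbonyl carbon C7. C7 carries the carbonyl oxygen O6 through a double bond. C7 is also bonded to N9, and N9 bears the formal negative charge. N9 is bonded to N5, which bears the formal positive charge. N5 is tied to C2 by a triple bond, and C2 carries the phenyl group. The reacting chain therefore runs O6, C7, N9, N5, C2, and its two ends, O6 and C2, have no bond between them. The two formal charges cancel, and the molecule as a whole is neutral.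

One new bond appears in this step: C2-O6 forms. It joins the two ends of that chain, so a ring closes. Three bonds already present change as drawn. C7-O6 drops to a single bond, and the carbonyl oxygen becomes the ring oxygen. N9-C7 rises to a double bond. C2-N5 drops from a triple bond to a double bond. N5 and N9 stay bonded to each other, and both lose their formal charges.

The product is a neutral five-membered ring that holds one oxygen, two nitrogens and two carbons. Going round it from the oxygen, the ring atoms are O6, C2, N5, N9 and C7, and C7 closes back onto O6. C2 bears the phenyl group, as it does in the reactant. C7 bears the methoxymethyl group, again as it does in the reactant. No hydrogen moves and no atom leaves: one molecule goes in, and one molecule with the same atoms comes out.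

At B3LYP-D3(BJ)/def2-SVP in the gas phase: electronic energies, counted from the minimum at the reactant end of the path; a bond's progress is the share made of its change in Wiberg bond order between the path's two ends. This step's barrier is 6.6 kcal/mol and its reaction energy -31.6 kcal/mol. At the saddle point C2-O6 measures 2.30 Å (bond order 0.22). 17%: so far the forming bond has come at the saddle point; over 97 steps of the class, computed alike, the median is 16%, and the middle eight tenths run from 15% to 17%: this step lies at the upper edge of that span, within a point of its end. Cut in two at their median reaction energy, -31.8 kcal/mol, these steps stand so: the more downhill half has its saddle points at a median of 16%, the other half at 16%: within a point of each other: in this class the two halves do not part; this step is of the less downhill half. From class to class: of the 154 classes computed alike, the third whose median reaction energies are the most downhill (-108.0 kcal/mol to -35.0 kcal/mol) has its classes' saddle points at a median of 26%, the middle third 39%, the third at the uphill end (-10.0 kcal/mol to +38.3 kcal/mol) 51%; this step's class, at -31.8 kcal/mol, is of the middle third; for related steps textbooks know this direction, the more downhill the earlier the saddle point, as the Hammond postulate. In this step's class the bonds have come within one point of the class's median in eight of ten or more of the steps: so much to allow for on a next step of the class. With the geometries unchanged, a better level, ωB97M-V/def2-TZVP, gives this step a reaction energy of -41.0 kcal/mol. At ωB97M-V/def2-TZVP the median reaction energy for this step's class would be about -41 kcal/mol in place of -31.8 kcal/mol.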